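Notes to self on `C([C:8]#[C:1][CH3:7])[CH3:9]>>C1[C:8](=[C:1]=[CH2:7])[CH2:9]1.[H][H]`. Read the drawing before anything else. The reactant `[CH3:7][C:1]#[C:8]C[CH3:9]` has an alkyne, C8 and C1, in the middle of the chain. C1 carries the methyl carbon C7, and H7 sits on C7. C8 carries a methylene group, and that methylene carries the terminal methyl carbon C9, which holds H9. The two hydrogens that have to meet therefore sit on the two outermost carbons of the chain.

The bond list is quick to write. C7-H7 breaks and C9-H9 breaks. H9-H7 forms, which gives the hydrogen molecule. C9-C8 forms, and with the methylene between these two carbons that makes the three-membered ring of `[CH2:7]=[C:1]=[C:8]1C[CH2:9]1`. C8-C1 drops to a double bond and C1-C7 rises to a double bond, so the product has an allene unit over C8, C1 and C7. The reacting atoms form a ring of six atoms at the saddle point.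

What would one guess without numbers? The forecaster reasoned that the nearly linear alkyne would have to bend sharply to bring the two hydrogens within reach. It reasoned that loss of hydrogen from a closed-shell hydrocarbon with four bonds reorganising should cost a very large barrier. The forecaster expected the hydrogen-hydrogen bond to be well developed at the saddle point, only somewhat beyond its equilibrium length. The forecaster thought that the bond from C7 to H7 was the weaker of the two carbon-hydrogen bonds, because the developing allene should assist its breaking. It expected that bond to be substantially stretched. From those two stretches the forecaster inferred that C7-H7 would be further along than H9-H7.

The data set of Grambow, Pattanaik and Green gives the saddle point and the energies at B97-D3/def2-mSVP: electronic energies in the gas phase, each side as the set optimised it, the molecules of a side together as one complex. Ours, at B3LYP-D3(BJ)/def2-SVP on the set's geometries, are the bond orders (Wiberg, IAO basis), the IAO charges and any energy named at that level. The set checked that the motion of the imaginary mode fits the bonds that change, and it reports no path followed down from the saddle point.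

Geometry at the saddle point comes next: the optimised structure has H9-H7 at 0.90 Å and C9-C8 at 1.86 Å and C9-H9 at 1.68 Å and C7-H7 at 1.56 Å at the transition state. On the new hydrogen-hydrogen contact, the forecast of 0.95 Å for H9-H7 came out 0.05 Å too long, which counts as a hit. For the propargylic bond to hydrogen, the forecast of 1.55 Å for C7-H7 came out 0.01 Å too short, which counts as a hit.

How far has each bond come? For the two breaking bonds, C7-H7 has made 63% of its change in bond order, and C9-H9 has made 66% of its change in bond order. At the transition state, C9-H9 and C7-H7 are about equally far along. For the two forming bonds, H9-H7 has made 58% of its change in bond order at the transition state, and C9-C8 has made 51% of its change in bond order. The blind forecast that C7-H7 would be further along than H9-H7 at the transition state stays open: the calculation does not settle it. As a whole, the four forming and breaking bonds have made 59% of their change in bond order on average at the transition state, and the transition state is central.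

Now the energies. The calculation finds a 92.0 kcal/mol barrier above the reactant. About that height: the blind forecast of 108.0 kcal/mol for the barrier came out 16.0 kcal/mol too high. Comparing the two sides yields a 47.2 kcal/mol reaction energy. The way back has a 44.8 kcal/mol reverse barrier above the products' complex.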